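In the step `N#C[C:8]1=[C:2](c2cc(F)cc(F)c2)[C@@H:6]2O[C@H:4]1[CH:3]=[CH:1]2>>N#C[C:8]#[C:2]c1cc(F)cc(F)c1.o1[cH:6][cH:1][cH:3][cH:4]1`, a cyano group sits on C8 and a difluorophenyl group sits on C2, with its two fluorine atoms in the meta positions of the phenyl ring. C8 and C2 are the two carbons of a ring double bond, and each carries its one substituent and no hydrogen. Next to them stand the two bridgeheads: C8 is joined to C4 and C2 is joined to C6. Each bridgehead carries one hydrogen and the bridging oxygen. The remaining ring atoms, C3 and C1, are the carbons of the other double bond. Each of them carries one hydrogen, with C3 joined to C4 and C1 joined to C6.

The step drawn here, read from left to right, is a retro-Diels-Alder loss of an alkyne from a 7-oxanorbornadiene to a furan.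

Three bridges link C4 and C6 in the reactant: the oxygen, the substituted unit of C8 and C2, and the unsubstituted unit of C3 and C1. Two bonds break in this step, C6-C2 and C4-C8. C6-C2 joins a bridgehead to the carbon that bears the difluorophenyl group, and C4-C8 joins the other bridgehead to the carbon that bears the cyano group. No bond forms as drawn, and the other changes are changes of bond order inside the two fragments. C8-C2 rises to a triple bond, which gives the alkyne `N#CC#Cc1cc(F)cc(F)c1`, with the cyano group at one end and the difluorophenyl group at the other. C6-C1 rises to a double bond, C3-C4 rises to a double bond, and C1-C3 drops to a single bond. The furan `[cH:3]1[cH:1][cH:6]o[cH:4]1` has a five-membered ring of four carbons and one oxygen. Its four carbons are C6, C1, C3 and C4, in that order around the ring, and the oxygen stays bonded to C6 and C4. Each of these carbons keeps its one hydrogen, and the furan carries no other substituent. Both substituents of the reacting carbons leave with the alkyne. The cyano group and the phenyl ring with its fluorine atoms are drawn alike on both sides. One molecule enters the step and two leave it.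

Energies are electronic, at B3LYP-D3(BJ)/def2-SVP in the gas phase, counted from the minimum at the reactant end of the path; how far a bond has come means the share made of its change in Wiberg bond order between the path's two ends. This step's barrier is 32.9 kcal/mol and its reaction energy +8.7 kcal/mol. The saddle point has C6-C2 at 2.06 Å (bond order 0.44) and C4-C8 at 2.27 Å (bond order 0.31). There the two breaking bonds have come 60% of their way on the mean; in its class, 90 steps computed alike, the median is 60% and eight of ten lie between 59% and 62%: this step lies at that median. Halved at the median of their reaction energies, +11.2 kcal/mol, these steps show a median of 60% at the saddle points of the less uphill half and of 61% in the other half: within a point of each other: in this class the two halves do not part; this step is of the less uphill half. Three classes, computed alike and ordered by their median reaction energies, each with that median and, behind it, the median of how far the bonds have come at its saddle points: 57 steps of the kind a 1,3-dipolar cycloaddition of an azomethine imine to an alkyne: -58.7 kcal/mol, 24%; 66 steps of the kind a transfer of two hydrogens from formic acid to a carbonyl group, drawn as one step: -17.7 kcal/mol, 42%; this step's own class, 90 steps: +11.2 kcal/mol, 60%. On a next step of this step's class allow for 2 points to either side of the class's median: eight of ten or more of its steps lie within that.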